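Question: for the rearrangement `C=[CH:1][C:3](=[O:4])/[CH:9]=[C:6](/N)O>>C=[CH:1][C:6](N)(O)[CH:9]=[C:3]=[O:4]`, where on the path does the transition state lie, how high is it, and how do the changing bonds move along the way?

Start with what the drawn structures show. In the reactant `C=[CH:1][C:3](=[O:4])/[CH:9]=[C:6](/N)O`, C1 is the inner carbon of a vinyl group and is bonded to the carbonyl carbon C3, which carries O4. C3 is also bonded to C9, and C9 is doubly bonded to C6, the carbon that bears the amino group and the hydroxyl group. In the product `C=[CH:1][C:6](N)(O)[CH:9]=[C:3]=[O:4]`, the vinyl group sits on C6, next to the amino and hydroxyl groups. The bond C6-C1 forms. The bond C3-C1 breaks. The bond C6-C9 drops to a single bond, and C3-C9 rises to a double bond, so that C9, C3 and O4 make up a ketene unit. Four of the labelled atoms, C1, C3, C9 and C6, make up a ring at the transition state, while O4 stands outside it.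

From the structures alone, the forecaster reasoned as follows. It reasoned that the reactant is a conjugated chain running from the amino and hydroxyl groups to the carbonyl group, and that the product would give this conjugation up. The product was therefore expected to lie above the reactant, and the transition state should then come late. The forecaster judged the passage of a carbon group across a three-atom unit to be geometrically awkward, so that the barrier should be large. It thought that the groups on C6 and the migrating vinyl group would ease the passage somewhat. The forecaster expected C3-C1 to stretch before C6-C1 closes, since the shift of electrons toward the ketene could begin while C1 is still remote from C6. The whole change should nonetheless run in one stage through one transition state.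

Now the path itself, from the reactant end. Two conventions come before the numbers: energies are given in electronic energy at B3LYP-D3(BJ)/def2-SVP in the gas phase, unless something else is named, and a barrier is counted from the minimum at the reactant end of the path. Also, by bond order is meant the Wiberg bond order in the IAO basis.

The place to look at the start of the stretch is the pair of bonds at C1, the old one to C3 and the new one to C6. There, 3% into the stretch of the path in which the bonds change, the electronic energy at B3LYP-D3(BJ)/def2-SVP in the gas phase stands at 41.8 kcal/mol above the minimum at the reactant end of the path; C6-C1 is 2.40 Å long (bond order 0.04), C3-C1 is 1.59 Å long (0.89).

What to look at next is the same pair of bonds at the top of the profile. In the calculation, 50% into that stretch the energy stands at 64.2 kcal/mol; C6-C1 is 1.98 Å long (bond order 0.47), C3-C1 is 1.91 Å long (0.45).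

How high is the top? The path's own level yields a barrier of 64.2 kcal/mol in electronic energy above the minimum at the reactant end of the path at B3LYP-D3(BJ)/def2-SVP in the gas phase. A single-point energy on the same geometry gives a barrier of 64.9 kcal/mol in electronic energy above the minimum at the reactant end of the path at ωB97M-V/def2-TZVP//B3LYP-D3(BJ)/def2-SVP in the gas phase. Set against this height, the blind forecast of 46.0 kcal/mol for the barrier in electronic energy above the minimum at the reactant end of the path at B3LYP-D3(BJ)/def2-SVP in the gas phase lies 18.2 kcal/mol under the calculated value.

On the location of the saddle point, the blind forecast that the transition state would be late does not hold: judged by how far the bond changes have come, the transition state is central.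

The forecast that the path would run in one stage holds: along the path the bonds change in one stage.

As for the sequence of the two bonds at C1: the forecast that C3-C1 would change before C6-C1 along the path stays open: the calculation does not settle it.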